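The bonds to be made and broken are read from the labels of `[CH:4]#[N+:5][NH-:9].CO[C:1](C)=[CH2:3]>>CO[C@@:1]1(C)[NH:9][N:5]=[CH:4][CH2:3]1`. As drawn, from left to right, this step is a 1,3-dipolar cycloaddition of a nitrile imine to an alkene. On the left stand two molecules: the nitrile imine `[CH:4]#[N+:5][NH-:9]`, a chain of C4, N5 and N9, and the alkene `[CH2:3]=[C:1](C)OC`, whose double bond joins C1 to C3. On the right stands one molecule, `CO[C@:1]1(C)[CH2:3][CH:4]=[N:5][NH:9]1`. Two bonds are new there: C4-C3 forms between the carbon end of the nitrile imine and the methylene end of the alkene, and N9-C1 forms between the nitrogen end of the nitrile imine and the substituted carbon of the alkene. No atom pair bonded on the left is parted on the right. C3-C1 drops to a single bond. C4-N5, a triple bond on the left, stands as a double bond on the right. The formal charges drawn on the nitrile imine, plus on N5 and minus on N9, are absent from the product. The new ring has five members: C1, N9, N5, C4 and C3. C1 carries the methoxy group and the methyl group and is a stereocentre as drawn; C4 and N9 each carry one hydrogen. For both reaction energies the reactant side's energy is taken off the product side's: a difference between the separate, relaxed molecules of the two sides; throughout this class two molecules become one; a single level serves throughout, B3LYP-D3(BJ)/def2-SVP in the gas phase, for geometries and harmonic frequencies too; 298.15 K, every species an ideal gas at 1 atm. In electronic energy the reaction energy is -62.5 kcal/mol, in free energy -43.9 kcal/mol: this step's correction comes to +18.6 kcal/mol. By itself the entropy term is +14.6 kcal/mol: of two molecules' translation and rotation only one molecule's is left in the product; the rest of the correction, +4.0 kcal/mol, is zero-point energy and thermal enthalpy. Class aside, over 22,021 computed steps in which two molecules become one, none larger than 28 non-hydrogen atoms, the correction has a median of +18.1 kcal/mol, and four in five lie between +16.1 kcal/mol and +19.7 kcal/mol; without a class to go by, the estimate is the electronic reaction energy plus 18.1 kcal/mol, give or take 2.0 kcal/mol. That count is mostly of cycloadditions, though, and a whole class of any kind can lie outside its margin, often at about 15 kcal/mol. Within the class, over 324 counted steps, the correction has its median at +19.0 kcal/mol; +18.1 kcal/mol to +20.4 kcal/mol holds four of five; this step lies inside that range. On a further step of the class the estimate of the reaction energy in free energy is its electronic reaction energy plus 19.0 kcal/mol, give or take 1.4 kcal/mol, as far as that range reaches from the median; such a margin covers the correction alone and says nothing of how accurate either reaction energy is. On this step, by the count of molecules alone, -62.5 kcal/mol plus 18.1 kcal/mol gives -44.4 kcal/mol, 0.5 kcal/mol from the computed -43.9 kcal/mol: inside the count's margin of 2.0 kcal/mol. The class's rule yields -62.5 kcal/mol plus 19.0 kcal/mol, that is -43.5 kcal/mol, and leaves 0.4 kcal/mol to the computed -43.9 kcal/mol: inside the class's margin of 1.4 kcal/mol; here the class's rule comes nearer.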